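The forecaster thought of what the ring would have to give up on seeing this drawing: `Cl[c:8]1o[cH:1][cH:2][cH:5]1.COC(=O)OC[CH:9]=[O:7]>>COC(=O)OC[C@H:9]1[C@@:8]2(Cl)O[C@H:1]([CH:2]=[CH:5]2)[O:7]1`. As drawn, from left to right, this step is a hetero-Diels-Alder reaction of a diene with a heterodienophile. Partner A is `Cl[c:8]1[cH:5][cH:2][cH:1]o1`, which bears C1, C2, C5 and C8, and partner B is `COC(=O)OC[CH:9]=[O:7]`, which bears O7 and C9.

What has to change in the drawing? C8 bears the chlorine, and C8 and C1 both sit next to the ring oxygen. Two bonds form, C8-C9 and C1-O7. C9-O7 drops to a single bond. C8-C5 and C2-C1 drop to single bonds, and C5-C2 rises to a double bond. The ring oxygen stays bonded to C8 and C1 and ends as a bridge between them.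

What should such a step cost? The forecaster reasoned that the ring would make a poor diene because joining would sacrifice its stabilisation. It thought the aldehyde group of partner B a weak heterodienophile with no Lewis acid present. The forecaster concluded that the step would have to pay for both.

How should the two new bonds compare at the saddle point? The forecaster reasoned that the chlorine and the ring oxygen could stabilise positive character on C8. It expected C9 to be the electrophilic end of the carbonyl group. It concluded that C8-C9 would be the more advanced new bond, while it expected C1-O7 to lag in a stretched state.

Where on the path should the saddle point stand? The forecaster reasoned that the loss to the ring would demand considerable progress in the geometry. It thought that the lagging carbon-oxygen bond would keep the structure from reaching the product side. It concluded that the transition state would be central.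

Now the height of the climb. Throughout what comes, unless the sentence names something else, read every energy as electronic energy at ωB97M-V/def2-TZVP on geometries from B3LYP-D3(BJ)/def2-SVP in the gas phase and every barrier as measured from the separated molecules. Keeping the structures of the saddle point and of the minima on both sides as B3LYP-D3(BJ)/def2-SVP gave them, the barrier in electronic energy above the separated molecules in the gas phase is 22.0 kcal/mol at B3LYP-D3(BJ)/def2-SVP, 25.8 kcal/mol at B3LYP-D3(BJ)/def2-TZVP, 23.2 kcal/mol at M06-2X/6-311+G(d,p), 18.9 kcal/mol at PBE0-D3(BJ)/def2-SVP and 24.1 kcal/mol at ωB97M-V/def2-TZVP. The blind forecast of 27.0 kcal/mol for the barrier in electronic energy above the separated molecules at ωB97M-V/def2-TZVP//B3LYP-D3(BJ)/def2-SVP in the gas phase came out 2.9 kcal/mol too high.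

And the balance between the two sides of the step? The calculation arrives at a reaction energy that comes to -1.8 kcal/mol in electronic energy between the separate, relaxed molecules of the two sides at ωB97M-V/def2-TZVP//B3LYP-D3(BJ)/def2-SVP in the gas phase.

What shape has the path? The path runs in one stage. The saddle point on it has a single imaginary frequency of 552i cm-1. The reacting atoms form a ring of six atoms in this exo transition state.

How long are the two new bonds there? The optimised structure has a C8-C9 distance of 1.94 Å at the transition state. The forecast of 2.05 Å for C8-C9 came out 0.11 Å too long, which counts as a hit. For the carbon-oxygen bond the geometry shows a C1-O7 distance of 1.98 Å. The forecast of 2.35 Å for C1-O7 came out 0.37 Å too long. The product end of the path has a C8-C9 distance of 1.58 Å at the product end of the path and a C1-O7 distance of 1.44 Å.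

Which pairing of frontier orbitals lies closer? The separate partners place the HOMO of partner A at -6.3 eV at B3LYP-D3(BJ)/def2-SVP and the LUMO of partner B at -1.0 eV at B3LYP-D3(BJ)/def2-SVP. The gap from the HOMO of partner B to the LUMO of partner A at B3LYP-D3(BJ)/def2-SVP, 7.2 eV, is larger than the gap from the HOMO of partner A to the LUMO of partner B at B3LYP-D3(BJ)/def2-SVP, 5.3 eV.

Does charge pass between the partners at the saddle point? Here by bond order is meant the Wiberg bond order in the IAO basis, by charge the IAO charge, at B3LYP-D3(BJ)/def2-SVP. Partner A has given up 0.26 e of charge at the transition state, and partner B has taken up 0.26 e of charge at the transition state. Within partner B the calculation has O7 with a charge of -0.37 e at the reactant end of the path and then O7 with a charge of -0.48 e at the transition state. On the ring stands C1 with a charge of 0.02 e at the reactant end of the path, and next C1 with a charge of 0.18 e at the transition state.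

How far have the bonds come at that point? The saddle point carries a bond order of 0.54 for C8-C9 and a bond order of 0.38 for C1-O7. Around the ring it carries a bond order of 1.62 for C5-C2, a bond order of 1.18 for C8-C5 and a bond order of 1.23 for C2-C1. The carbonyl group of partner B stands at a bond order of 1.36 for C9-O7. C8-C9 has covered 58% of the way to its product bond order, and C1-O7 has covered 42% of the way to its product bond order. In the motion across the saddle point, C8-C9 makes up 63% of the stretching of the two forming bonds in the imaginary mode, and C1-O7 makes up 37% of the stretching of the two forming bonds in the imaginary mode. On average the two forming bonds stand at 50% of their change in bond order at the transition state. As for the position of the saddle point on the path, the blind forecast that the transition state would be central holds: the saddle point is central.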